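Take the two reagents group by group. In `C[N+:4](=[CH2:3])[N-:1]C(=O)C(F)(F)F` the methylene carbon C3 is double-bonded to N4, and N4 carries the formal plus charge and a methyl group. Bonded to N4 is N1, which has the formal minus charge and a trifluoroacetyl group on it. In `Cl[C:6]#[CH:7]` the triple bond joins C6, which bears the chlorine, to C7, which bears a hydrogen.

Each product, as drawn, is a five-membered ring holding two adjacent nitrogens. So the fork comes down to one question: which alkyne carbon meets C3, and which meets N1? On the path named substituted carbon at carbon, C3-C6 forms and N1-C7 forms: `C[N+:4](=[CH2:3])[N-:1]C(=O)C(F)(F)F.Cl[C:6]#[CH:7]>>C[N:4]1[CH2:3][C:6](Cl)=[CH:7][N:1]1C(=O)C(F)(F)F`. The chlorine ends up on the ring carbon next to the methylene. On the path named substituted carbon at nitrogen, C3-C7 forms and N1-C6 forms: `C[N+:4](=[CH2:3])[N-:1]C(=O)C(F)(F)F.Cl[C:6]#[CH:7]>>C[N:4]1[CH2:3][CH:7]=[C:6](Cl)[N:1]1C(=O)C(F)(F)F`. Here the chlorine ends up on the ring carbon bonded to N1. On both paths C3-N4 drops to a single bond and the alkyne bond between C6 and C7 drops to a double bond.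

The forecaster reasoned that the trifluoroacetyl group would pull the lone pair of N1 into its carbonyl and, mistakenly, that C3 would be left as the nucleophilic end of the dipole; in an azomethine imine like this one, that end is N1. It reasoned that the chlorine would donate lone-pair density into the triple bond and that a nucleophilic partner would then prefer C7, a mistaken inference, since such donation would make C7 more electron-rich. The forecaster expected that pairing C3 with C7 would give the better overlap and that N1 would then close onto C6. The forecaster expected that the substituted carbon at nitrogen path would have the lower barrier.

For the energies that come now, unless something else is named, an energy here is an electronic energy at ωB97M-V/def2-TZVP on geometries from B3LYP-D3(BJ)/def2-SVP in the gas phase, and a barrier is counted from the separated molecules. The blind forecast that the substituted carbon at nitrogen path would have the lower barrier does not hold: the barrier in electronic energy above the separated molecules at ωB97M-V/def2-TZVP//B3LYP-D3(BJ)/def2-SVP in the gas phase on the substituted carbon at carbon path, 13.5 kcal/mol, and that on the substituted carbon at nitrogen path, 12.7 kcal/mol, are about the same.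

Computed as a gap, the barrier in electronic energy above the separated molecules at ωB97M-V/def2-TZVP//B3LYP-D3(BJ)/def2-SVP in the gas phase of the substituted carbon at nitrogen path and that of the substituted carbon at carbon path lie 0.8 kcal/mol apart, which counts as about the same. The substituted carbon at nitrogen path and the substituted carbon at carbon path lie too close to name a winner.

Next come the two transition states themselves, with the alkyne carbons swapped between C3 and N1. To read them, charges are IAO charges and bond orders are Wiberg bond orders in the IAO basis, at B3LYP-D3(BJ)/def2-SVP. The transition state is early in both paths. The two paths are about the same in the mean share of their change in bond order that the two forming bonds have made and the charge on C3, all at the transition state.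

The difference lies in the balance between the two forming bonds. The synchronicity at the transition state of the substituted carbon at carbon path, 0.83, is larger than that at the transition state of the substituted carbon at nitrogen path, 0.59. Taking the forming bonds one by one on the substituted carbon at nitrogen path, C3-C7 is further along than N1-C6 at the transition state of the substituted carbon at nitrogen path.

Charge is the other thing to compare, atom by atom. The charge on N1 at the transition state of the substituted carbon at nitrogen path, -0.33 e, is more negative than that at the transition state of the substituted carbon at carbon path, -0.30 e. The alkyne carbons come next. The substituted carbon at carbon path has a charge of -0.15 e on C6 at the transition state of the substituted carbon at carbon path and a charge of -0.17 e on C7. The substituted carbon at nitrogen path has a charge of -0.25 e on C7 at the transition state of the substituted carbon at nitrogen path and a charge of -0.09 e on C6.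

Beyond the transition states lie the two ring products, `CN1CC(Cl)=CN1C(=O)C(F)(F)F` and `CN1CC=C(Cl)N1C(=O)C(F)(F)F`. On the computed products, the reaction energy in electronic energy between the separate, relaxed molecules of the two sides at ωB97M-V/def2-TZVP//B3LYP-D3(BJ)/def2-SVP in the gas phase on the substituted carbon at carbon path, -64.4 kcal/mol, is lower than that on the substituted carbon at nitrogen path, -61.0 kcal/mol.

One last comparison goes back to the method that produced the geometries, where the barrier in electronic energy above the separated molecules at B3LYP-D3(BJ)/def2-SVP in the gas phase on the substituted carbon at carbon path, 7.5 kcal/mol, and that on the substituted carbon at nitrogen path, 7.5 kcal/mol, are about the same.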